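`O=[C:5]1[O:2][CH2:1][C@@H:9]1Cl>>O=[C:5]=[O:2].Cl[CH:9]=[CH2:1]`

`O=[C:5]1[O:2][CH2:1][C@@H:9]1c1ncco1>>O=[C:5]=[O:2].c1coc([CH:9]=[CH2:1])n1`

The pair shown is made of two reactions of a single class: each time, from left to right as drawn, a loss of carbon dioxide from a beta-lactone ([2+2] cycloreversion to an alkene).

The single change between the two structures is the group on C9: a chlorine atom in the chloro member, an oxazole ring in the oxazol-2-yl member. The left-hand side of each reaction holds one molecule, a four-membered lactone ring with that group as its only substituent. Around the ring lie the carbonyl carbon C5, the ring oxygen O2, the methylene carbon C1 and C9, which closes back onto C5. The right-hand side of each reaction holds two molecules: carbon dioxide, built from C5, O2 and the carbonyl oxygen, and an alkene built from C9 and C1. In both members, C9-C5 and C1-O2 break, two opposite edges of the ring. C9-C1 rises to a double bond. O2-C5 rises to a double bond as well, which gives C5 two carbon-oxygen double bonds. On each side the changed group stands directly on an atom whose bonds change: on the left on the ring carbon C9, bonded to C5 and C1, and on the right on the alkene carbon C9, double-bonded to C1.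

Reactants and products keep the structures optimised at B3LYP-D3(BJ)/def2-SVP, at whichever level their energy is computed; for both members the reaction energy is taken between the separate, relaxed molecules of the two sides, right-hand side less left-hand side; only the level changes; the reaction energies stay electronic and in the gas phase; which member has the lower, that is the more negative, reaction energy is said only for differences above 1.0 kcal/mol.

The reaction energies at B3LYP-D3(BJ)/def2-SVP are -14.8 kcal/mol (the chloro member) and -15.5 kcal/mol (the oxazol-2-yl member): too close to call, the difference being 0.7 kcal/mol.

At B3LYP-D3(BJ)/def2-TZVP the chloro member shows a reaction energy of -19.6 kcal/mol, the oxazol-2-yl member one of -20.9 kcal/mol; the difference comes to 1.3 kcal/mol, and the lower value belongs to the oxazol-2-yl member.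

Run the oxazol-2-yl member's reaction forwards and the chloro member's backwards, on paper: the energy of that exchange is the oxazol-2-yl member's reaction energy less the chloro member's.

Putting B3LYP-D3(BJ)/def2-TZVP in place of B3LYP-D3(BJ)/def2-SVP shifts the chloro member's reaction energy by -4.8 kcal/mol and the oxazol-2-yl member's by -5.4 kcal/mol: the difference goes from -0.7 kcal/mol to -1.3 kcal/mol, a change of 0.6 kcal/mol.

For 196 counted pairs from 106 reactions of the class, one reaction energy shifts by 5.7 kcal/mol and a pair's difference by 0.3 kcal/mol (median sizes); in eight pairs out of ten the difference changes by 0.6 kcal/mol at most; a lower member can be named at B3LYP-D3(BJ)/def2-SVP in 140 pairs: at B3LYP-D3(BJ)/def2-TZVP the same member is lower in 133, the other in none, and the call is too close in 7; the pairs counted for the class include this pair.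

Looking ahead to the next pair of this class, no correction is applied: the difference at B3LYP-D3(BJ)/def2-SVP is taken over at B3LYP-D3(BJ)/def2-TZVP, and eight times out of ten that misses by 0.6 kcal/mol or less; the lower member stays the lower in 133 of 140 pairs that can be ranked; single reaction energies are shifted at least twice as much, 5.7 kcal/mol against 0.3 kcal/mol in the median; the counts compare one setting with the other and give no verdict on either level.

Held against that rule, this pair's difference changes by 0.6 kcal/mol, within the rule's 0.6 kcal/mol; at B3LYP-D3(BJ)/def2-SVP no lower member can be named, while at B3LYP-D3(BJ)/def2-TZVP the oxazol-2-yl member lies lower.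

How often such an estimate holds was counted on some computed cases of the class; for further cases it may hold less often.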